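`C[C:6]#[N+:1][S-:8].COC(=O)[C:2](SC)=[CH2:4]`

Two bonds have to be made, C6-C2 and S8-C4, in `C[C:6]#[N+:1][S-:8].COC(=O)[C:2](SC)=[CH2:4]>>COC(=O)[C@@:2]1(SC)[C:6](C)=[N:1][S:8][CH2:4]1`. None has to be broken outright. C6-N1 is triple on the left side and double on the right. C2-C4 drops to a single bond. That is my list, and I stick to it.

Now the atoms, one partner at a time. In `C[C:6]#[N+:1][S-:8]`, C6 carries a methyl group, N1 holds the formal plus charge and S8 the formal minus charge. In `COC(=O)[C:2](SC)=[CH2:4]`, C2 carries the ester group and the methylthio group, and C4 is the methylene end of the alkene. C6 has to reach C2. S8 has to reach C4.

The drawn product `COC(=O)[C@:2]1(SC)[CH2:4][S:8][N:1]=[C:6]1C` holds a five-membered ring. I walk round it: C2, C6, N1, S8, C4, and back to C2. The methyl group stays on C6. The ester group and the methylthio group stay on C2. N1 stays joined to S8. The formal charges are gone on the right side.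

As drawn, from left to right, this step is a 1,3-dipolar cycloaddition of a nitrile sulfide to an alkene.

Now I write down what is open. How high is the barrier? Where on the path does the transition state lie? Do the two new bonds change in one go or one behind the other? And where does the energy of the whole step end up?

I need two conventions now. Charges are IAO charges and bond orders are Wiberg bond orders in the IAO basis. What follows is electronic energy at B3LYP-D3(BJ)/def2-SVP in the gas phase wherever nothing else is named, with each barrier counted from the complex of the two partners.

I take the position of the transition state now. The transition state lies at 46% of the stretch of the path in which the bonds change. Judged by how far the bond changes have come, the transition state is early.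

I stay at that spot and look at the two gaps, C6 to C2 and S8 to C4, with the energy beside them. 46% into the stretch of the path in which the bonds change, the electronic energy at B3LYP-D3(BJ)/def2-SVP in the gas phase stands at 10.2 kcal/mol above the complex of the two partners; C6-C2 is 2.33 Å long (bond order 0.24), S8-C4 is 2.45 Å long (0.42). That energy is my answer on the barrier. The climb comes out as a 10.2 kcal/mol barrier in electronic energy above the complex of the two partners at B3LYP-D3(BJ)/def2-SVP in the gas phase. Beside it stands an 11.5 kcal/mol barrier in electronic energy above the complex of the two partners at ωB97M-V/def2-TZVP//B3LYP-D3(BJ)/def2-SVP in the gas phase.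

I turn to how the two new bonds run along the path. The path runs in one stage. C6-C2 is half changed at 63% of the stretch of the path in which the bonds change. S8-C4 is half changed at 53% of that stretch.

Then I go on along the path and look at the same two bonds once more. 76% into the stretch of the path in which the bonds change, the electronic energy at B3LYP-D3(BJ)/def2-SVP in the gas phase stands at 2.3 kcal/mol below the complex of the two partners; C6-C2 is 1.93 Å long (bond order 0.66), S8-C4 is 2.17 Å long (0.78). The point at 76% of that stretch is not the path's end: its energy stands 26.2 kcal/mol above the minimum at the product end of the path. The step as a whole comes out at a reaction energy of -28.5 kcal/mol in electronic energy between the minima at the two ends of the path at B3LYP-D3(BJ)/def2-SVP in the gas phase. For steps of this kind the more reliable ωB97M-V/def2-TZVP puts the reaction energy about 10 kcal/mol lower than B3LYP-D3(BJ)/def2-SVP does, which would make it about -38 kcal/mol for this step.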